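The methoxycarbonyl group of `COC(=O)[C:4]1=[C:9](C)[CH2:6][S@:2](=O)[O:3][CH2:7]1` sits on C4, one end of the ring double bond C9-C4, and the other end, C9, carries a methyl group. The methylene carbon C7 stands on C4 and is bonded to O3. The methylene carbon C6 stands on C9 and is bonded to S2, and the link between S2 and O3 completes a six-membered ring. The reaction as drawn is `COC(=O)[C:4]1=[C:9](C)[CH2:6][S@:2](=O)[O:3][CH2:7]1>>COC(=O)[C:4]([C:9](C)=[CH2:6])=[CH2:7].O=[S:2]=[O:3]`. C6-S2 and C7-O3 break, sulfur dioxide leaves, C6-C9, C4-C7 and S2-O3 rise to double bonds, and C9-C4 drops to a single bond. The second member, `C[C:9]1=[C:4](c2ccco2)[CH2:7][O:3][S@@:2](=O)[CH2:6]1`, carries a 2-furyl group on C4 in place of the ester group. The varied group therefore stands on an atom that gains and loses no bond as drawn, next to C7, which loses O3.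

The forecaster reasoned that C7-O3 would be the weaker breaking bond and that C7 would take on positive charge spread over C7, C4 and C9. A group on C4 should matter through its effect on this charge. The forecaster judged the 2-furyl ring a donor that would stabilize this charge (probably a mistake, since an allyl cation's charge lies mainly on its ends and a group on the middle carbon, C4, cannot share it by resonance), and it judged the methoxycarbonyl group an acceptor that would destabilize it. The forecaster reasoned that the ester group would also stabilize the starting ring by conjugation with the double bond. The 2-furyl member should therefore have the lower barrier. The forecaster thought the gap would stay moderate, since charge buildup would be limited.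

Unless the sentence names something else, read every energy as electronic energy at ωB97M-V/def2-TZVP on geometries from B3LYP-D3(BJ)/def2-SVP in the gas phase and every barrier as measured from the reactant at its lowest located minimum. The blind forecast that the 2-furyl member would have the lower barrier does not hold: the barrier in electronic energy above the reactant at its lowest located minimum at ωB97M-V/def2-TZVP//B3LYP-D3(BJ)/def2-SVP in the gas phase for the 2-furyl member, 28.2 kcal/mol, is higher than that for the methoxycarbonyl member, 24.1 kcal/mol. The blind forecast of 2.0 kcal/mol for the gap by which the 2-furyl member would lie below the other, both barriers taken in electronic energy above the reactant at its lowest located minimum at ωB97M-V/def2-TZVP//B3LYP-D3(BJ)/def2-SVP in the gas phase, came out 6.1 kcal/mol too large. Between the two members, the barrier in electronic energy above the reactant at its lowest located minimum at ωB97M-V/def2-TZVP//B3LYP-D3(BJ)/def2-SVP in the gas phase of the 2-furyl member lies 4.1 kcal/mol above that of the methoxycarbonyl member.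

In each member the reacting atoms of the transition state form a ring of six atoms, exo. The charges are IAO charges and the bond orders are of Wiberg's kind, in the IAO basis, at B3LYP-D3(BJ)/def2-SVP. The two breaking bonds are C7-O3, beside the changed carbon, and C6-S2, reached from C4 through C9. C6-S2 and C7-O3 are about equally far along at the transition state of the methoxycarbonyl member; at the transition state of the 2-furyl member, C6-S2 and C7-O3 are about equally far along. The transition state is central in both members. Across the pair, the two members are about the same in the mean share of their change in bond order that the two breaking bonds have made, the charge on C6, the charge on C7, the charge on O3 and the synchronicity, all at the transition state. On the sulfur side of the ring, the charge on S2 at the transition state of the 2-furyl member, 1.23 e, is more negative than that at the transition state of the methoxycarbonyl member, 1.26 e. The step ends at the diene and sulfur dioxide, and the reaction energy in electronic energy between the separate, relaxed molecules of the two sides at ωB97M-V/def2-TZVP//B3LYP-D3(BJ)/def2-SVP in the gas phase for the methoxycarbonyl member, 10.6 kcal/mol, and that for the 2-furyl member, 10.7 kcal/mol, are about the same. With the energies taken from the method of the geometries, the barrier in electronic energy above the reactant at its lowest located minimum at B3LYP-D3(BJ)/def2-SVP in the gas phase for the methoxycarbonyl member, 18.9 kcal/mol, is lower than that for the 2-furyl member, 22.5 kcal/mol.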